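Which groups sit on the reacting atoms? The reaction as drawn is `Cl[C:2]#[N+:6][O-:9].C[C:3](c1ncco1)=[O:1]>>C[C@:3]1(c2ncco2)[O:9][N:6]=[C:2](Cl)[O:1]1`. A chlorine stands on C2. On C3 stand a methyl group and an oxazole ring, attached through the ring carbon that lies between the ring oxygen and the ring nitrogen.

As drawn, from left to right, this step is a 1,3-dipolar cycloaddition of a nitrile oxide to a carbonyl group.

What is each molecule? On the left stands the nitrile oxide `Cl[C:2]#[N+:6][O-:9]`. In it C2 is triple-bonded to N6, which carries a formal positive charge, and N6 is bonded to O9, which carries a formal negative charge. Its partner `C[C:3](c1ncco1)=[O:1]` is a ketone, with C3 double-bonded to O1. On the right stands one molecule, `C[C@:3]1(c2ncco2)[O:9][N:6]=[C:2](Cl)[O:1]1`, with no formal charges.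

Which bonds are new? Two bonds form, each joining an end of the nitrile oxide to an end of the carbonyl group. C2-O1 joins the carbon end to the carbonyl oxygen, and O9-C3 joins the oxygen end to the carbonyl carbon.

Which bonds are gone as drawn? O1-C3 drops to a single bond. C2-N6 is drawn triple on the left and double on the right.

What do the new bonds close? The new ring has five atoms: C3, O9, N6, C2 and O1. C3 is drawn with a defined configuration in the product.

The geometries, the harmonic frequencies and the energies all come from one level, B3LYP-D3(BJ)/def2-SVP in the gas phase; throughout this class two molecules become one; a reaction energy here is the product side's energy less the reactant side's, taken between the separate, relaxed molecules of the two sides. This step has an electronic reaction energy of -35.7 kcal/mol; with zero-point energy it stands at -32.4 kcal/mol: a correction of +3.3 kcal/mol. Zero-point energy is what vibrations hold even at absolute zero; two molecules end as one, so free motion has turned into further vibrations, and the product side holds more zero-point energy. Class aside, over 22,029 computed steps in which two molecules become one, none larger than 28 non-hydrogen atoms, the middle one of the corrections is +4.5 kcal/mol; four in five stay between +3.4 kcal/mol and +5.6 kcal/mol; for a similar step of a class not counted here: add 4.5 kcal/mol to its electronic reaction energy; margin 1.1 kcal/mol. That margin comes from the classes counted, most of them cycloadditions, and holds less often outside them. Within the class, over 73 counted steps, the correction has its median at +3.8 kcal/mol; +3.1 kcal/mol to +4.8 kcal/mol holds four of five; this step's own correction lies inside that range. The reaction energy with zero-point energy of a further step of this class is estimated by its electronic reaction energy plus 3.8 kcal/mol, the margin being 1.0 kcal/mol, that range's farthest reach from its median; such a margin covers the correction alone and says nothing of how accurate either reaction energy is. For this step the count of molecules alone leads to -31.2 kcal/mol, the calculation to -32.4 kcal/mol: a gap of 1.2 kcal/mol, outside the count's margin of 1.1 kcal/mol. The class's rule yields -35.7 kcal/mol plus 3.8 kcal/mol, that is -31.9 kcal/mol, and leaves 0.5 kcal/mol to the computed -32.4 kcal/mol: inside the class's margin of 1.0 kcal/mol; of the two the class's rule lands nearer. This step's electronic reaction energy is better taken from ωB97M-V/def2-TZVP, which on the same geometries gives -44.8 kcal/mol.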